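The case under discussion is drawn as `c1(ccc(-c2c(-c3ccc(O)cc3)cn(c2)C(/[CH:6]=[CH:2]/c2ccc(O)cc2)=O)cc1)O.[cH:7]1[cH:4][cH:3]o[cH:1]1>>Oc1ccc(-c2c(cn(c2)C(=O)[C@@H:6]2[C@@H:3]3[CH:4]=[CH:7][C@H:1]([C@H:2]2c2ccc(cc2)O)O3)-c2ccc(cc2)O)cc1`. In the substrate the alkene joins C6 and C2. C6 carries a carbonyl group whose other bond goes to the nitrogen of a five-membered ring bearing two hydroxyaryl substituents, and C2 carries a third hydroxyaryl ring. The furan contributes its four ring carbons C1, C7, C4 and C3, with its oxygen bonded to C1 and C3. Comparing the two sides of the drawing, two bonds form, C2-C1 and C6-C3. In the product the oxygen bridges C1 and C3, C6-C2 becomes single, C1-C7 and C4-C3 drop to single bonds, and C7-C4 rises to a double bond. In kind, the step is a Diels-Alder reaction. Two questions can be put to these structures: how high the barrier is, and how long the two new bonds are at the saddle point.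

The forecaster was shown the drawings, the bonds that change, the method and the questions, but no number. The forecaster reasoned that the furan would be a poor diene because it would have to give up its aromatic stabilisation. That loss should raise the barrier. The forecaster reasoned that the acyl group on C6 would activate the alkene. It thought this carbonyl should withdraw electrons about as well as an ester or somewhat better because the nitrogen lone pair would be tied up in its ring. The forecaster expected the aryl group on C2 to work the other way. Its conjugation with the alkene would be lost on reaction, and its hydroxyl group should donate electrons. The alkene should then be less reactive than a simple acrylic derivative. The forecaster assumed that the energies in question would omit entropy. It also assumed that dispersion contact between the furan and the large substrate should lower the saddle point. The forecaster judged the barrier from these opposing effects.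

For the geometry, the forecaster reasoned that polarisation of the enoyl unit would make C2 the electrophilic end. It expected the nucleophilic carbon C1 of the furan to bond there first. It expected C2-C1 to be the shorter new bond at the transition state and C6-C3 the longer. The forecaster thought the donating aryl group would temper this difference.

Energies come next, and barriers are counted from the isolated molecules, in gas-phase electronic energy. The coordinates and energies were computed with the neural network potential OrbMol v2. The potential imitates ωB97M-V with def2-TZVPD. Geometries and energies both include a correction from a small network taught on similar steps at the potential's target DFT level. The overall step has a -10.2 kcal/mol reaction energy, between the isolated, relaxed molecules of the two sides. For the forward direction the calculation returns an 18.9 kcal/mol barrier. The blind forecast of 18.0 kcal/mol for the barrier lies 0.9 kcal/mol under the calculated value. The barrier comes from a single starting conformer.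

For the structure of the saddle point, GFN2-xTB yielded charges and Wiberg bond orders. The two new bonds appear with a bond order of 0.44 for C2-C1 at the transition state and a bond order of 0.30 for C6-C3. The alkene of the substrate has a bond order of 1.36 for C6-C2. Around the furan ring the carbon-carbon bonds show a bond order of 1.27 for C1-C7, a bond order of 1.56 for C7-C4 and a bond order of 1.32 for C4-C3. Between the two molecules, the substrate has taken up electron density at the saddle point, and the furan has given up electron density at the transition state.

As a reference for the two new bonds, the calculation gives C2-C1 at 1.56 Å in the path's last minimum and C6-C3 at 1.57 Å in the path's last minimum. The optimised saddle point places C2-C1 at 1.99 Å at the transition state. The forecast of 2.10 Å for C2-C1 is 0.11 Å longer than the calculated value. The same structure places C6-C3 at 2.22 Å at the transition state. The forecast of 2.40 Å for C6-C3 is 0.18 Å longer than the calculated value. The carbonyl group on the alkene lies under the diene (endo), and the other approach is not told here.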